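Student: How high is the barrier when `[CH2:5]=[CH:1][O:9][CH2:8][C:2](=[CH2:3])OC(C)(C)C` rearranges through the boat, and what does the transition state look like?

Tutor: Let me begin with somebody who saw only the drawn structures and had to answer that without a computer. The forecaster thought at once of a shift in which the reacting atoms close up into a ring at the transition state. It reasoned that the step should release a good deal of energy, since an enol ether would be traded for an aldehyde carbonyl. The forecaster nevertheless pictured a transition state about midway in its bonding. The carbon-oxygen bond was expected to be stretched beyond a single bond, while the new carbon-carbon bond was expected to be still long. The forecaster argued that the tert-butoxy group on C2 would steady positive character growing on the allyl part as the oxygen leaves, which is probably mistaken, since a group on the middle carbon of an allyl unit cannot share that charge by resonance. On the forecaster's premise, both changing bonds should come out a little longer than in an ether that lacks this group. The boat was thought to push the other way on the carbon-carbon contact, which should then be somewhat shorter than in a chair. For the barrier, the forecaster assumed a parent chair value, expected a penalty for the boat, and expected a small help from the alkoxy group.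

Now read the structures yourself. With labels the reaction is `CC(C)(C)O[C:2]([CH2:8][O:9][CH:1]=[CH2:5])=[CH2:3]>>CC(C)(C)O[C:2](=[CH2:8])[CH2:3][CH2:5][CH:1]=[O:9]`. C5 is the outer carbon of the vinyl group on O9, and C3 is the outer methylene carbon of the double bond at C2. C5-C3 forms. O9-C8 breaks. C1-O9 rises to a double bond, which is the aldehyde of `[CH2:8]=[C:2]([CH2:3][CH2:5][CH:1]=[O:9])OC(C)(C)C`, and C8-C2 rises to a double bond as well. C5-C1 drops to a single bond, and so does C2-C3. The ring of reacting atoms at the transition state has six members, O9, C1, C5, C3, C2 and C8, and its shape is a boat.

The geometry comes next. For the new bond, the optimised saddle point has a C5-C3 distance of 2.43 Å at the transition state, against a C5-C3 distance of 1.54 Å at the product end of the path. On this contact, the blind forecast of 2.28 Å for C5-C3 at the transition state is 0.15 Å shorter than the calculated value and counts as a hit. The bond to oxygen starts with an O9-C8 distance of 1.41 Å at the reactant end of the path, and the calculation finds an O9-C8 distance of 1.94 Å at the transition state. The forecast of 1.95 Å for O9-C8 is 0.01 Å longer than the calculated value and counts as a hit. The saddle point carries a single imaginary frequency of 439i cm-1.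

How far have the two bonds come by then? A word on the measure: the charges are IAO charges and the bond orders are of Wiberg's kind, in the IAO basis, at B3LYP-D3(BJ)/def2-SVP. By that measure C5-C3 stands at 29% of its change in bond order at the transition state, and O9-C8 stands at 55% of its change in bond order. As an overall figure, the two forming and breaking bonds have made 42% of their change in bond order on average. Regarding the place of the saddle point on the path, the blind forecast that the transition state would be central holds: the saddle point is central.

That leaves the energies, and their convention is this: barriers are counted from the minimum at the reactant end of the path; unless something else is named they are given in free energy (low modes after Grimme, 1 M), in the gas phase, at ωB97M-V/def2-TZVP//B3LYP-D3(BJ)/def2-SVP. Across the whole step the computed result is a -22.4 kcal/mol reaction energy in free energy (low modes after Grimme, 1 M) between the minima at the two ends of the path at ωB97M-V/def2-TZVP//B3LYP-D3(BJ)/def2-SVP in the gas phase. The climb you asked about is a barrier in free energy (low modes after Grimme, 1 M) above the minimum at the reactant end of the path at ωB97M-V/def2-TZVP//B3LYP-D3(BJ)/def2-SVP in the gas phase that comes to 35.3 kcal/mol. For that height, the blind forecast of 33.5 kcal/mol for the barrier in free energy (low modes after Grimme, 1 M) above the minimum at the reactant end of the path at ωB97M-V/def2-TZVP//B3LYP-D3(BJ)/def2-SVP in the gas phase lies 1.8 kcal/mol under the calculated value and counts as a hit.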